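`CC(=O)/[CH:3]=[N+:5](/C)[O-:4].CN(C)[C:8]#[C:1]C`

The ring to watch is the one the reacting atoms make at the saddle point, five atoms in all, C3, N5, O4, C8 and C1, and this is the reaction that builds it: `CC(=O)/[CH:3]=[N+:5](/C)[O-:4].CN(C)[C:8]#[C:1]C>>CC(=O)[C@H:3]1[N:5](C)[O:4][C:8](N(C)C)=[C:1]1C`. As drawn, from left to right, this step is a 1,3-dipolar cycloaddition of a nitrone to an alkyne.

Start with the left side. In the nitrone, C3 carries an acetyl group and a hydrogen and is double-bonded to N5. N5 carries a methyl group and O4, with a plus charge on N5 and a minus charge on O4. In the alkyne, C8 and C1 share a triple bond; C8 carries the dimethylamino group and C1 a methyl group. Two bonds form, C3-C1 and O4-C8. C3-N5 drops to a single bond. C1-C8 is drawn triple on the left and double on the right. The acetyl group stays on C3, now a ring carbon. The saddle point has the s-trans shape: the non-reacting carbonyl group on C3 has its oxygen on the side of its bond to C3 away from the double bond C3-N5.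

The saddle point and the minima on both sides were optimised at B3LYP-D3(BJ)/def2-SVP, and every other level here is a single point on those geometries. Two questions lie open. How high is the climb from the complex to the saddle point? And how far does that number differ from one level to the next?

What follows is electronic energy at B3LYP-D3(BJ)/def2-SVP in the gas phase, with each barrier counted from the complex of the two partners, wherever nothing else is named. The calculation finds a barrier that comes to 15.7 kcal/mol above the complex of the two partners, in electronic energy at B3LYP-D3(BJ)/def2-SVP in the gas phase. The path then runs on to the product, with a -39.6 kcal/mol reaction energy between the minima at the two ends of the path, in electronic energy at B3LYP-D3(BJ)/def2-SVP in the gas phase.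

Now take the levels one functional after another, and within a functional one basis set after another. To begin, keep the functional of the optimisation and swap the basis set. This single point gives a barrier that comes to 14.5 kcal/mol above the complex of the two partners, in electronic energy at B3LYP-D3(BJ)/6-31G(d)//B3LYP-D3(BJ)/def2-SVP in the gas phase. The two ends of the path stand apart by a -41.0 kcal/mol reaction energy between the minima at the two ends of the path, in electronic energy at B3LYP-D3(BJ)/6-31G(d)//B3LYP-D3(BJ)/def2-SVP in the gas phase. In electronic energy in the gas phase, the change from B3LYP-D3(BJ)/def2-SVP to B3LYP-D3(BJ)/6-31G(d)//B3LYP-D3(BJ)/def2-SVP lowers the barrier, counted from the complex of the two partners, by 1.2 kcal/mol.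

Next the functional changes, while the basis set is the one of the optimisation. The computed climb here is a barrier that comes to 14.2 kcal/mol above the complex of the two partners, in electronic energy at PBE0-D3(BJ)/def2-SVP//B3LYP-D3(BJ)/def2-SVP in the gas phase. For the whole step there is a -48.1 kcal/mol reaction energy between the minima at the two ends of the path, in electronic energy at PBE0-D3(BJ)/def2-SVP//B3LYP-D3(BJ)/def2-SVP in the gas phase. In electronic energy in the gas phase, the change from B3LYP-D3(BJ)/def2-SVP to PBE0-D3(BJ)/def2-SVP//B3LYP-D3(BJ)/def2-SVP lowers the barrier, counted from the complex of the two partners, by 1.5 kcal/mol.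

Staying with this functional, the basis set changes. That single point has a barrier that comes to 15.5 kcal/mol above the complex of the two partners, in electronic energy at PBE0-D3(BJ)/def2-TZVP//B3LYP-D3(BJ)/def2-SVP in the gas phase. The step as a whole comes with a -45.0 kcal/mol reaction energy between the minima at the two ends of the path, in electronic energy at PBE0-D3(BJ)/def2-TZVP//B3LYP-D3(BJ)/def2-SVP in the gas phase. In electronic energy in the gas phase, the change from B3LYP-D3(BJ)/def2-SVP to PBE0-D3(BJ)/def2-TZVP//B3LYP-D3(BJ)/def2-SVP moves the barrier, counted from the complex of the two partners, by 0.2 kcal/mol: the two values count as about the same.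

One functional remains, used with the basis set of the previous single point. Its answer to the first question is a barrier that comes to 19.7 kcal/mol above the complex of the two partners, in electronic energy at ωB97X-D/def2-TZVP//B3LYP-D3(BJ)/def2-SVP in the gas phase. Between the two ends of the path it gives a -42.7 kcal/mol reaction energy between the minima at the two ends of the path, in electronic energy at ωB97X-D/def2-TZVP//B3LYP-D3(BJ)/def2-SVP in the gas phase. In electronic energy in the gas phase, the change from B3LYP-D3(BJ)/def2-SVP to ωB97X-D/def2-TZVP//B3LYP-D3(BJ)/def2-SVP raises the barrier, counted from the complex of the two partners, by 4.0 kcal/mol.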